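Look at the ring of `COC(=O)C(C)(C)[c:6]1[n:8][s:3][c:4](=O)[o:7]1` and ask what sits on it. C6 carries a carbon with two methyl groups, and that carbon bears a methoxycarbonyl group. C4 carries a carbonyl oxygen. S3, N8 and O7 carry nothing outside the ring. Now read the step as drawn: `COC(=O)C(C)(C)[c:6]1[n:8][s:3][c:4](=O)[o:7]1>>COC(=O)C(C)(C)[C:6]#[N+:8][S-:3].O=[C:4]=[O:7]`. C6-O7 breaks. S3-C4 breaks as well. C4 leaves with O7 and its own oxygen as carbon dioxide, and C6, N8 and S3 stay behind in a chain.

What do we change? Only the group at the far end: methoxycarbonyl gives way to propanoyl in `CCC(=O)C(C)(C)[c:6]1[n:8][s:3][c:4](=O)[o:7]1`. Where does that change sit? On no atom that gains or loses a bond, and on no neighbour of one. The carbonyl carbon of the group stands two bonds from C6, with the saturated carbon between them.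

How much can a group out there do? The forecaster reasoned that the saturated carbon could relay no conjugation. The forecaster argued that only a weak inductive pull would reach the ring. The forecaster expected the ester to pull slightly less, because its methoxy oxygen would donate into the carbonyl. The forecaster reasoned that less electron density on C6 would ease the fragmentation. The forecaster concluded that the two barriers would be the same, with the propanoyl member slightly lower.

Unless something else is named, an energy here is an electronic energy at ωB97M-V/def2-TZVP on geometries from B3LYP-D3(BJ)/def2-SVP in the gas phase, and a barrier is counted from the reactant at its lowest located minimum. The blind forecast that the two barriers would come out about the same does not hold: the barrier in electronic energy above the reactant at its lowest located minimum at ωB97M-V/def2-TZVP//B3LYP-D3(BJ)/def2-SVP in the gas phase for the propanoyl member, 38.6 kcal/mol, is lower than that for the methoxycarbonyl member, 40.0 kcal/mol. On the size of the gap, the blind forecast of 0.3 kcal/mol for the gap between the two barriers in electronic energy above the reactant at its lowest located minimum at ωB97M-V/def2-TZVP//B3LYP-D3(BJ)/def2-SVP in the gas phase came out 1.1 kcal/mol too small. How do the two members stand in the calculation? The barrier in electronic energy above the reactant at its lowest located minimum at ωB97M-V/def2-TZVP//B3LYP-D3(BJ)/def2-SVP in the gas phase of the methoxycarbonyl member lies 1.4 kcal/mol above that of the propanoyl member.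

Now open up each transition state. The charges are IAO charges and the bond orders are of Wiberg's kind, in the IAO basis, at B3LYP-D3(BJ)/def2-SVP. C6 carries the side chain, and C6-O7 is the bond to ask about next, then S3-C4. How far has each come in the methoxycarbonyl member? At the transition state of the methoxycarbonyl member, S3-C4 is less advanced than C6-O7. And in the propanoyl member? At the transition state of the propanoyl member, S3-C4 is less advanced than C6-O7. Where on the path do the two saddle points stand? The transition state is late in both members.

What of the charges on C6, S3, C4 and O7, and of how evenly the bonds change? The two members are about the same in the mean share of their change in bond order that the two breaking bonds have made, the charge on C6, the charge on S3, the charge on C4, the charge on O7 and the synchronicity, all at the transition state.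

Now turn to where the step ends. The reaction energy in electronic energy between the separate, relaxed molecules of the two sides at ωB97M-V/def2-TZVP//B3LYP-D3(BJ)/def2-SVP in the gas phase for the methoxycarbonyl member, 23.7 kcal/mol, is higher than that for the propanoyl member, 22.1 kcal/mol. Finally, put a second pair of barriers beside the first: the barrier in electronic energy above the reactant at its lowest located minimum at B3LYP-D3(BJ)/def2-SVP in the gas phase for the methoxycarbonyl member, 33.2 kcal/mol, is higher than that for the propanoyl member, 31.9 kcal/mol.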